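Let me read the groups off the drawing. `FC(F)(F)[C:9]#[N+:2][O-:6]` has a trifluoromethyl group on C9. C9 is triple-bonded to N2, N2 carries the formal plus charge, and O6 on N2 carries the formal minus charge. `COC(=O)[CH:8]=[C:4](C)C` has a double bond between C8 and C4. C8 bears the methyl ester group and one hydrogen. C4 bears two methyl groups and no hydrogen. So one end of the alkene is marked by the ester, the other by the pair of methyls. I write the step down as drawn: `FC(F)(F)[C:9]#[N+:2][O-:6].COC(=O)[CH:8]=[C:4](C)C>>COC(=O)[C@H:8]1[C:9](C(F)(F)F)=[N:2][O:6][C:4]1(C)C`.

The step drawn here, read from left to right, is a 1,3-dipolar cycloaddition of a nitrile oxide to an alkene.

I read the product side atom by atom. C9-C8 forms: the carbon with the trifluoromethyl group goes onto the carbon with the ester. O6-C4 forms: the oxygen goes onto the carbon with the two methyl groups. Two bonds form, then, and C8-C4 drops to a single bond. The ring in `COC(=O)[C@H:8]1[C:9](C(F)(F)F)=[N:2][O:6][C:4]1(C)C` has five atoms: C8, C9, N2, O6 and C4. In that ring, C9 is double-bonded to N2, and N2 is bonded to O6. The trifluoromethyl group stays on C9, the ester on C8, and the two methyl groups on C4. That settles the atoms. Now I need the path, and I fix my terms for it.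

Unless something else is named, an energy here is an electronic energy at B3LYP-D3(BJ)/def2-SVP in the gas phase and a barrier is counted from the complex of the two partners. The charges are IAO charges and the bond orders are of Wiberg's kind, in the IAO basis.

I walk from the reactant end. Where does the transition state lie? The transition state comes at 28% of the stretch of the path in which the bonds change. The reacting atoms form a ring of five atoms there, and the shape is s-cis: the non-reacting carbonyl group on C8 has its oxygen on the same side of its bond to C8 as the double bond C8-C4. Now the two pairs of atoms that must bond, C9 with C8 and O6 with C4. Once 28% of the stretch of the path in which the bonds change lies behind, the electronic energy at B3LYP-D3(BJ)/def2-SVP in the gas phase has come to 13.3 kcal/mol above the complex of the two partners; C9-C8 measures 2.23 Å (bond order 0.27), O6-C4 measures 2.40 Å (0.19).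

What barrier is that? In the calculation it is a barrier of 13.3 kcal/mol above the complex of the two partners, in electronic energy at B3LYP-D3(BJ)/def2-SVP in the gas phase. Beside it stands a barrier of 15.8 kcal/mol above the complex of the two partners, in electronic energy at ωB97M-V/def2-TZVP//B3LYP-D3(BJ)/def2-SVP in the gas phase.

How far have the two forming bonds come at the transition state? The two forming bonds have made 24% of their change in bond order at the transition state, on average: by that measure (under 40% early, over 60% late) it is early; where it lies on the way, in per cent of the stretch, is another measure. I take that and move on. The path runs in one stage.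

I look once more at C9 and C8, and at O6 and C4. Once 98% of the stretch of the path in which the bonds change lies behind, the electronic energy at B3LYP-D3(BJ)/def2-SVP in the gas phase has come to 31.6 kcal/mol below the complex of the two partners; C9-C8 measures 1.56 Å (bond order 0.95), O6-C4 measures 1.61 Å (0.80). Next, at 98% of that stretch the path is not yet at its end: the energy there lies 7.1 kcal/mol above the minimum at the product end of the path. In the calculation the step has a -38.7 kcal/mol reaction energy between the minima at the two ends of the path, in electronic energy at B3LYP-D3(BJ)/def2-SVP in the gas phase. With the geometries unchanged, a better level, ωB97M-V/def2-TZVP, gives this step a reaction energy of -49.6 kcal/mol.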